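`CC[C:1](=[O:6])/[CH:8]=[C:7](/C)[O:2][C:9](=O)COC>>CC/[C:1]([O:6][C:9](=O)COC)=[CH:8]/[C:7](C)=[O:2]`

`CC[C:1](=[O:6])/[CH:8]=[C:7](/C)[O:2][C:9](=O)c1ccc(Cl)cc1>>CC/[C:1]([O:6][C:9](=O)c1ccc(Cl)cc1)=[CH:8]/[C:7](C)=[O:2]`

As drawn, from left to right, either reaction is a 1,5-shift of an acyl group between the two oxygens of an enol ester of a 1,3-dicarbonyl compound.

Same in both: a six-carbon diketone skeleton, held as its enol ester. C1 is a ketone carbon, double-bonded to O6 and carrying an ethyl group. C1 is joined to C8, a vinylic CH, and C8 is double-bonded to C7, which carries a methyl group and O2. O2 is the enol oxygen, and it links the skeleton to C9, the carbonyl carbon of the ester.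

In both reactions O6-C9 forms and O2-C9 breaks, in the same step. The acyl group passes from O2 to O6. Along the chain, C1-C8 rises to a double bond and C7-O2 rises to a double bond, while O6-C1 drops to a single bond and C8-C7 drops to a single bond.

The one change is the group on C9, directly on the atom that gains a bond to O6 and loses its bond to O2. In the methoxymethyl member, C9 carries a methylene bearing a methoxy oxygen. In the 4-chlorophenyl member, C9 carries a benzene ring with chlorine para to that link.

Each product is again an enol ester, now through O6, with C1 double-bonded to C8. C7 is a methyl ketone carbon, with O2 as its carbonyl oxygen.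

A gap is called only where it is larger than 1.0 kcal/mol; both members' barriers are counted from the reactant at its lowest located minimum; each structure is the one optimised at B3LYP-D3(BJ)/def2-SVP, whatever the level of its energy; electronic energy and the gas phase hold for every barrier here.

The methoxymethyl member comes to a barrier of 14.0 kcal/mol at B3LYP-D3(BJ)/def2-SVP, the 4-chlorophenyl member to one of 15.4 kcal/mol: the two lie 1.4 kcal/mol apart, and the methoxymethyl member has the lower barrier.

The barriers at B3LYP-D3(BJ)/def2-TZVP are 13.6 kcal/mol for the methoxymethyl member and 15.1 kcal/mol for the 4-chlorophenyl member; the methoxymethyl member's is the lower by 1.5 kcal/mol.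

The methoxymethyl member's barrier moves by -0.4 kcal/mol from B3LYP-D3(BJ)/def2-SVP to B3LYP-D3(BJ)/def2-TZVP, the 4-chlorophenyl member's by -0.3 kcal/mol; with its sign, as the 4-chlorophenyl member's barrier less the methoxymethyl member's, the gap reads +1.4 kcal/mol and then +1.5 kcal/mol: a move of 0.1 kcal/mol.

With 311 pairs of 235 reactions of this class counted, by size, the median move is 0.3 kcal/mol for a barrier and 0.3 kcal/mol for a gap, and eight gaps of ten move by 0.7 kcal/mol or less; where the gap is called at B3LYP-D3(BJ)/def2-SVP, in 175 pairs, the order holds at B3LYP-D3(BJ)/def2-TZVP in 144, turns in none and is too close to call in 31; this pair is among those counted.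

If a further pair of this class is in question, the gap at B3LYP-D3(BJ)/def2-SVP carries over to B3LYP-D3(BJ)/def2-TZVP as it is, within 0.7 kcal/mol in eight cases of ten; a barrier by itself moves by 0.3 kcal/mol in the median, no further than a gap (0.3 kcal/mol); none of these numbers says how accurate either level is.

Here the gap moves by 0.1 kcal/mol and so lies within the 0.7 kcal/mol that eight of ten keep; the pair's order holds: the methoxymethyl member has the lower barrier at B3LYP-D3(BJ)/def2-SVP and at B3LYP-D3(BJ)/def2-TZVP.

How often such an estimate holds was counted on some computed cases of the class; for further cases it may hold less often.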